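`F/[CH:3]=[CH:8]/[CH:2]=[CH2:4].COC(=O)[C:5](F)=[CH2:1]`

The ring in which the bonds change has six atoms: C3, C8, C2 and C4 of `C=C/C=C/F`, with C5 and C1 of `C=C(F)C(=O)OC`. Drawn with labels, the step runs `F/[CH:3]=[CH:8]/[CH:2]=[CH2:4].COC(=O)[C:5](F)=[CH2:1]>>COC(=O)[C@@:5]1(F)[CH2:4][CH:2]=[CH:8][C@@H:3](F)[CH2:1]1`. As drawn, from left to right, this step is a Diels-Alder reaction.

What does the drawing say about the bonds? C4-C5 and C3-C1 are the two new bonds. C5 carries a fluorine and the ester group, and C3 carries the other fluorine. C2-C8 rises to a double bond. C4-C2 drops to a single bond, C8-C3 drops to a single bond, and C5-C1 drops to a single bond. The saddle point on this path is endo, with the ester carbonyl group s-cis to the reacting C5-C1 double bond. What stays open is how high that saddle point stands, from which starting point its height is counted, and how the number moves with level and medium.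

How high is the saddle point? Unless something else is named, an energy here is an electronic energy at ωB97M-V/def2-TZVP on geometries from B3LYP-D3(BJ)/def2-SVP in the gas phase, and a barrier is counted from the separated molecules. The calculation gives a barrier in electronic energy above the separated molecules at ωB97M-V/def2-TZVP//B3LYP-D3(BJ)/def2-SVP in the gas phase that comes to 18.8 kcal/mol.

From which other starting point can the climb be counted? The two molecules also form a complex, and that minimum stands at the reactant end of the path. This second zero carries a barrier in electronic energy above the complex of the two partners at ωB97M-V/def2-TZVP//B3LYP-D3(BJ)/def2-SVP in the gas phase that comes to 21.0 kcal/mol.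

How far apart do the two zeros lie on the level of the geometries? Counted from the complex of the two partners the barrier in electronic energy at B3LYP-D3(BJ)/def2-SVP in the gas phase is 4.2 kcal/mol higher than counted from the separated molecules. The depth of the complex is no sharp number here: in a double-zeta basis close partners borrow each other's basis functions, and that lowers both the complex and the transition state by a few kcal/mol against the separated molecules.

What do other levels make of the same structures? With the saddle point and the minima on both sides kept as optimised at B3LYP-D3(BJ)/def2-SVP, the barrier in electronic energy above the separated molecules in the gas phase comes to 11.7 kcal/mol at B3LYP-D3(BJ)/def2-SVP, 11.6 kcal/mol at B3LYP-D3(BJ)/6-31G(d), 17.7 kcal/mol at M06-2X/def2-TZVP, 13.5 kcal/mol at PBE0-D3(BJ)/def2-TZVP and 18.8 kcal/mol at ωB97M-V/def2-TZVP. Taking the shifts one by one, in electronic energy in the gas phase, the change from B3LYP-D3(BJ)/def2-SVP to B3LYP-D3(BJ)/6-31G(d)//B3LYP-D3(BJ)/def2-SVP moves the barrier, counted from the separated molecules, by 0.1 kcal/mol, which counts as about the same. In the next comparison, in electronic energy in the gas phase, the change from B3LYP-D3(BJ)/def2-SVP to M06-2X/def2-TZVP//B3LYP-D3(BJ)/def2-SVP raises the barrier, counted from the separated molecules, by 6.0 kcal/mol. And for the third, in electronic energy in the gas phase, the change from B3LYP-D3(BJ)/def2-SVP to PBE0-D3(BJ)/def2-TZVP//B3LYP-D3(BJ)/def2-SVP raises the barrier, counted from the separated molecules, by 1.8 kcal/mol.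

Where does a continuum medium leave the barrier? Going from the gas phase to a conductor-like polarizable continuum model of acetonitrile at B3LYP-D3(BJ)/def2-SVP, in electronic energy, moves the barrier, counted from the separated molecules, by 0.0 kcal/mol, which counts as about the same. In a second medium, going from the gas phase to a conductor-like polarizable continuum model of toluene at B3LYP-D3(BJ)/def2-SVP, in electronic energy, moves the barrier, counted from the separated molecules, by 0.0 kcal/mol, which counts as about the same. With a second model of that medium, going from the gas phase to the SMD (solvation model based on density) continuum model of toluene at B3LYP-D3(BJ)/def2-SVP, in electronic energy, moves the barrier, counted from the separated molecules, by 0.5 kcal/mol, which counts as about the same.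

Where does the step lead? The ring closes to `COC(=O)[C@@]1(F)CC=C[C@@H](F)C1`. This step has a reaction energy in electronic energy between the minima at the two ends of the path at B3LYP-D3(BJ)/def2-SVP in the gas phase that comes to -42.7 kcal/mol. It also has a reaction energy in electronic energy between the minima at the two ends of the path at ωB97M-V/def2-TZVP//B3LYP-D3(BJ)/def2-SVP in the gas phase that comes to -47.6 kcal/mol.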